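`C[C:5](=O)[NH:2]C[CH:4]=[CH2:8]`

Four atoms carry all the change in this step: N2, C5, C8 and C4, and at the saddle point they form a ring of four. The reaction is `C[C:5](=O)[NH:2]C[CH:4]=[CH2:8]>>C[C:5](=O)[CH2:8][C@H:4]1C[NH:2]1`.

What does the reactant `[CH2:8]=[CH:4]C[NH:2][C:5](C)=O` offer? N2 is bonded to the carbonyl carbon C5 of an acetyl group and, through a methylene group, to the vinyl carbon C4, which is drawn with a double bond to the terminal carbon C8.

What has to happen to reach `C[C:5](=O)[CH2:8][C@H:4]1C[NH:2]1`? N2-C5 breaks. C5-C8 forms, so the acetyl group ends up on the former alkene terminus. N2-C4 forms as well, and with the methylene carbon that already links these two atoms a three-membered ring of the product closes. C4-C8 drops to a single bond. In the drawn product the nitrogen keeps its hydrogen, and the carbonyl group is that of a ketone.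

Where do the geometries come from? The saddle point and the minima on both sides of it were optimised at B3LYP-D3(BJ)/def2-SVP, and every other level enters as a single point on those structures. As for the conventions, the level is B3LYP-D3(BJ)/def2-SVP in the gas phase and the energies are given in electronic energy, unless something else is named; a barrier is counted from the minimum at the reactant end of the path.

Two things are open. How high is the climb to this four-atom ring, and how does the number depend on the level that is asked?

What does the dispersion term contribute to it? Here at B3LYP-D3(BJ)/def2-SVP, in electronic energy, the D3(BJ) dispersion term moves the barrier, counted from the minimum at the reactant end of the path, by 0.7 kcal/mol, which counts as about the same.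

What does going to the next level do? The calculation finds that in electronic energy in the gas phase, the change from B3LYP-D3(BJ)/def2-SVP to M06-2X/def2-TZVP//B3LYP-D3(BJ)/def2-SVP moves the barrier, counted from the minimum at the reactant end of the path, by 0.8 kcal/mol, which counts as about the same.

And the remaining level? For it, in electronic energy in the gas phase, the change from B3LYP-D3(BJ)/def2-SVP to ωB97M-V/def2-TZVP//B3LYP-D3(BJ)/def2-SVP lowers the barrier, counted from the minimum at the reactant end of the path, by 1.2 kcal/mol.

How high, then, are the barriers themselves? Computed on these structures, the barrier in electronic energy above the minimum at the reactant end of the path in the gas phase, always with the saddle point and the minima on both sides as optimised at B3LYP-D3(BJ)/def2-SVP, comes to 74.2 kcal/mol at B3LYP-D3(BJ)/def2-SVP, 74.9 kcal/mol at B3LYP/def2-SVP, 73.4 kcal/mol at M06-2X/def2-TZVP and 73.0 kcal/mol at ωB97M-V/def2-TZVP.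

What of the energy between the two minima? At the geometry's own level the step has a 23.2 kcal/mol reaction energy in electronic energy between the minima at the two ends of the path at B3LYP-D3(BJ)/def2-SVP in the gas phase. Leaving out the dispersion term gives a 23.2 kcal/mol reaction energy in electronic energy between the minima at the two ends of the path at B3LYP/def2-SVP//B3LYP-D3(BJ)/def2-SVP in the gas phase. The next single points yield an 18.3 kcal/mol reaction energy in electronic energy between the minima at the two ends of the path at M06-2X/def2-TZVP//B3LYP-D3(BJ)/def2-SVP in the gas phase. The last of the levels puts beside these a 19.4 kcal/mol reaction energy in electronic energy between the minima at the two ends of the path at ωB97M-V/def2-TZVP//B3LYP-D3(BJ)/def2-SVP in the gas phase.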